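Which bonds have to be made and broken in `N#C[C:8]1=[C:11](C#N)[C@H:9]2[CH2:1][CH2:7][C@@H:5]1[CH:10]=[C:6]2C(=O)C(F)(F)F>>N#C[c:8]1[c:11](C#N)[cH:9][c:6](C(=O)C(F)(F)F)[cH:10][cH:5]1.[CH2:1]=[CH2:7]`, and what stands at the atoms that carry them?

As drawn, from left to right, this step is a retro-Diels-Alder loss of an alkene from a bicyclooctadiene to an arene.

C9-C1 and C5-C7 are the two bonds that break, and C7-C1 rises to a double bond in the alkene `[CH2:1]=[CH2:7]`. Each pair of atoms bonded in the products is already bonded in the reactant: the step joins no atoms that were apart. The reactant `N#C[C:11]1=[C:8](C#N)[C@H:5]2[CH:10]=[C:6](C(=O)C(F)(F)F)[C@@H:9]1[CH2:1][CH2:7]2` is a bicyclic molecule with C9 and C5 as bridgeheads, each bearing one hydrogen. Three two-carbon bridges link them. One is the pair of methylene carbons C1 and C7, with C1 on C9 and C7 on C5. The second is C11 and C8, joined by a double bond, with a cyano group on each, C11 on C9 and C8 on C5. The third is C6 and C10, joined by a double bond, with C6 on C9 and C10 on C5; C6 bears the trifluoroacetyl group and C10 one hydrogen. With the methylene bridge gone, C9-C11, C9-C6, C8-C5 and C5-C10 gain double-bond character, and C11-C8 and C10-C6, drawn double in the reactant, stand as ring bonds of the arene `N#Cc1ccc(C(=O)C(F)(F)F)cc1C#N`.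

Every structure stays as optimised in the gas phase; a solvent model changes the energy alone; as its zero a barrier has the reactant at its lowest located minimum; barriers are told in electronic energy, at B3LYP-D3(BJ)/def2-SVP. The barrier of this step is 30.9 kcal/mol in the gas phase, 30.4 kcal/mol in a conductor-like polarizable continuum model of acetonitrile, a shift of -0.5 kcal/mol with the change of medium. With 158 steps of this class counted, the median shift of the barrier is -0.7 kcal/mol; eight of ten lie between -1.2 kcal/mol and -0.1 kcal/mol; this step is one of the counted; it lies within that span. If a further step of this class is in question, take 0.7 kcal/mol off the value in the gas phase, and the result estimates that step's barrier in the conductor-like model of acetonitrile; the margin that goes with the estimate is 0.6 kcal/mol, the farthest that the span runs from its median; no error of a continuum model is in that margin, only the spread of the shift; at 0.6 kcal/mol the margin is over half of the median's 0.7 kcal/mol: the rule says which way the barrier shifts rather than how far. On the present step 30.9 kcal/mol less 0.7 kcal/mol comes out at 30.2 kcal/mol; computed in the conductor-like model of acetonitrile, the barrier is 30.4 kcal/mol; the two lie 0.2 kcal/mol apart, inside the margin; with nothing taken off the gap would be 0.5 kcal/mol.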